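`COC/[C:2](=[N:5]\C)[O:6][C:7](C)=O`

N5-C7 forms and O6-C7 breaks in the reaction `COC/[C:2](=[N:5]\C)[O:6][C:7](C)=O>>COC[C:2]([N:5](C)[C:7](C)=O)=[O:6]`. As drawn, from left to right, this step is a Mumm rearrangement. The reactant is an open-chain isoimide: C2 carries a methoxymethyl group through its methylene carbon, a double bond to N5 and a single bond to O6. O6 links C2 to C7, the carbonyl carbon of an acetyl group, and C7 bears a methyl group and the carbonyl oxygen. N5 bears a methyl group. The product is an open-chain imide, in which N5 carries three carbon substituents: its methyl group, C2 and C7. C2-O6 rises to a double bond and C2-N5 drops to a single bond. N5 and O6, the two atoms between which C7 passes, are both attached to C2 in the reactant. In the product C2 is the carbonyl carbon of a methoxyacetyl group, and C7 that of an acetyl group on N5. Nothing was optimised in a solvent model: the gas-phase geometries are kept, and the energy in such a model is computed on them as they are; each barrier stands above the reactant at its lowest located minimum; barriers are told in electronic energy, at B3LYP-D3(BJ)/def2-SVP. From a conductor-like polarizable continuum model of acetonitrile to the SMD (solvation model based on density) continuum model of acetonitrile this step's barrier goes from 17.4 kcal/mol to 16.9 kcal/mol; that makes a shift of -0.5 kcal/mol. In the class as counted, 155 steps, the shifts centre on a median of -0.5 kcal/mol, with eight of ten inside -0.8 kcal/mol to -0.3 kcal/mol; this step is one of the counted; it lies within that span. Should a further step of the class come up, take 0.5 kcal/mol off its barrier in the conductor-like model of acetonitrile to estimate the one in the SMD model of acetonitrile; the margin on that is 0.3 kcal/mol, the span's greatest distance from the median; no error of a continuum model is in that margin, only the spread of the shift; with 0.3 kcal/mol of margin on 0.5 kcal/mol, eight cases of ten share the sign of the shift, while its size runs from -0.8 kcal/mol to -0.3 kcal/mol. Put to this step, the rule gives 17.4 kcal/mol less 0.5 kcal/mol, or 16.9 kcal/mol: to the tenth the barrier computed in the SMD model of acetonitrile; without the 0.5 kcal/mol of the rule the gap is 0.5 kcal/mol.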